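`CC1=[N:3][CH2:8][CH2:7]O1`

The bonds to be made and broken run among four named atoms, N3, C7, C8 and H8, in `CC1=[N:3][CH2:8][CH2:7]O1>>CC(O[CH3:7])=[N+:3]=[CH-:8]`. What changes in this step is this: a carbon-hydrogen bond forms, a carbon-carbon bond breaks, a carbon-hydrogen bond breaks and a carbon-nitrogen single bond becomes a double bond; the class of this step holds steps that start from one molecule, taken from two public data sets and computed anew, that share one pattern of such changes with it. For the class it counts which bonds change and which of them share an atom, nothing else in the molecule; no member has more than 10 non-hydrogen atoms. The starting molecule is a five-membered ring of three carbons, one nitrogen and one oxygen. One unlabelled ring carbon stands between the oxygen and N3: it carries a methyl group, a double bond to N3 and a single bond to the oxygen. N3 has a single bond to C8. C8 and C7 are the two methylene carbons of the ring: C8 bears H8 and a second hydrogen, and C7 bears two hydrogens and the ring oxygen. C8-H8 breaks and C7-H8 forms. C8-C7 breaks, and the ring opens. N3-C8 rises to a double bond. The product is an open chain. C7 now bears three hydrogens and is the carbon of a methoxy group. C8 bears one hydrogen and a formal negative charge. N3 bears a formal positive charge and stands between two double bonds, one to C8 and one to the carbon that holds the methyl and methoxy groups. B3LYP-D3(BJ)/def2-SVP, gas phase, for energies, geometries and harmonic frequencies alike; in this class one molecule passes through the saddle point, and both barriers count from the minimum at the reactant end of the path. At absolute zero the vibrations still hold energy, the zero-point energy; its change up to the saddle point corrects the electronic barrier. This step's barrier is 75.7 kcal/mol in electronic energy and 70.3 kcal/mol with zero-point energy: a correction of -5.4 kcal/mol. 89 of this class's steps give a median correction of -5.0 kcal/mol; their middle four fifths span -5.6 kcal/mol to -4.2 kcal/mol; the step told here lies inside that range. With 5.0 kcal/mol taken off, the electronic barrier met the barrier with zero-point energy within 0.8 kcal/mol in at least four of five counted steps; the same serves for a further step of the class. For this step the median correction gives 70.7 kcal/mol, the computed barrier 70.3 kcal/mol: a gap of 0.4 kcal/mol, inside the margin.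

How often such an estimate holds was counted on some computed cases of the class; for further cases it may hold less often.

On the same geometries the more reliable ωB97M-V/def2-TZVP gives this step an electronic barrier of 86.6 kcal/mol.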